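If all I have is the drawing of this step, how near can I come to its barrier and its transition state?

Let us walk through one forecast that started from exactly that position. The forecaster could see the structures, the bonds that change, the level and the medium; it could see no number of the calculation, neither an energy nor a length. Here is what lay in front of it: `C/[N+:6]([CH2-:8])=[CH:4]\C.C/[CH:9]=[CH:3]/OC(F)(F)F>>C[N:6]1[CH2:8][C@@H:9](C)[C@H:3](OC(F)(F)F)[C@@H:4]1C`. As drawn, from left to right, this step is a 1,3-dipolar cycloaddition of an azomethine ylide to an alkene. Partner A is `[CH2-:8]/[N+:6](C)=[CH:4]/C`, which bears C4, N6 and C8, and partner B is `C/[CH:9]=[CH:3]/OC(F)(F)F`, which bears C3 and C9.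

Read the drawing slowly before reasoning about anything. In partner A, N6 carries a formal plus charge and a methyl group. N6 is double-bonded to C4, which bears a methyl group, and singly bonded to C8, a methylene end with a formal minus charge. In partner B, C3 and C9 share the double bond; C9 bears a methyl group and C3 bears the trifluoromethoxy group through its oxygen. Two bonds form, C4-C3 and C8-C9, and these close a ring of five atoms: N6, C8, C9, C3 and C4. C3-C9 drops to a single bond, and C4-N6 drops to a single bond too. The product carries no formal charges.

The forecaster reasoned that the trifluoromethyl group pulled electron density back from the oxygen. It thought that the alkene of partner B would be near neutral and only modestly activated. It expected a barrier above that of strongly polarized partners. That barrier should still be accessible. The forecaster reasoned that C8 would carry the largest orbital coefficient on the ylide. It argued that C8 would also have no substituent in the way of the approach. C8-C9 should be the more advanced bond even with the methyl group on C9. The forecaster argued that C4-C3 would lag and be noticeably longer because it joined two substituted carbons. The forecaster concluded that the transition state would be central, roughly midway between the complex and the product.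

Now the calculation takes over. Unless something else is named, barriers are counted from the complex of the two partners and given in electronic energy, in the gas phase, at ωB97M-V/def2-TZVP//B3LYP-D3(BJ)/def2-SVP. Start with the height of the step. Level after level on the same structures (the saddle point and the minima on both sides, from B3LYP-D3(BJ)/def2-SVP), the barrier in electronic energy above the complex of the two partners in the gas phase reads 2.1 kcal/mol at B3LYP-D3(BJ)/def2-SVP, 2.7 kcal/mol at B3LYP-D3(BJ)/def2-TZVP, 2.8 kcal/mol at ωB97X-D/6-311+G(d,p), 3.8 kcal/mol at ωB97X-D/def2-TZVP and 2.6 kcal/mol at ωB97M-V/def2-TZVP. The blind forecast of 13.0 kcal/mol for the barrier in electronic energy above the complex of the two partners at ωB97M-V/def2-TZVP//B3LYP-D3(BJ)/def2-SVP in the gas phase came out 10.4 kcal/mol too high.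

Next, look at what each partner brings. For the frontier orbitals, the gap from the HOMO of partner A to the LUMO of partner B at B3LYP-D3(BJ)/def2-SVP, 4.0 eV, is smaller than the gap from the HOMO of partner B to the LUMO of partner A at B3LYP-D3(BJ)/def2-SVP, 7.2 eV. Reaching the saddle point costs each partner a change of shape, and the electronic distortion energy of partner A at B3LYP-D3(BJ)/def2-SVP in the gas phase, 3.8 kcal/mol, is smaller than that of partner B, 5.4 kcal/mol. Opposite those costs stands an electronic interaction energy of -16.4 kcal/mol between the two distorted partners at the transition state at B3LYP-D3(BJ)/def2-SVP in the gas phase. The step as a whole comes with a -69.7 kcal/mol reaction energy between the minima at the two ends of the path, in electronic energy at ωB97M-V/def2-TZVP//B3LYP-D3(BJ)/def2-SVP in the gas phase.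

The bond orders are of Wiberg's kind, in the IAO basis and the charges are IAO charges, at B3LYP-D3(BJ)/def2-SVP. In those terms, partner A has given up 0.16 e of charge at the transition state, and partner B has taken up 0.16 e of charge at the transition state.

Now to the two new bonds at the saddle point. The optimised structure has C8-C9 measuring 2.55 Å at the transition state. The forecast of 2.20 Å for C8-C9 came out 0.35 Å too short. The other new bond shows C4-C3 measuring 2.51 Å. The forecast of 2.45 Å for C4-C3 came out 0.06 Å too short, which counts as a hit. Side by side, C8-C9 at the transition state, 2.55 Å, is longer than C4-C3, 2.51 Å. As a yardstick, take C4-C3 measuring 1.55 Å at the product end of the path and C8-C9 measuring 1.56 Å.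

Bond orders give another measure of the same structure, with a C4-C3 bond order of 0.20 at the transition state and a C8-C9 bond order of 0.21. Inside the two partners the structure shows a C3-C9 bond order of 1.67, a C4-N6 bond order of 1.35 and a C8-N6 bond order of 1.32. Expressed as progress, the two forming bonds have made 17% of their change in bond order on average. Bond by bond, at the transition state, C8-C9 and C4-C3 are about equally far along. On the look of the saddle point as a whole, the blind forecast that the transition state would be central does not hold: the saddle point is early.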